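The bonds to be made and broken can be read off the drawn reaction: `C[N:9]1[C:3](=[O:6])[C:8](=O)[C:2](Cl)=[C:7]1c1cc(F)cc(F)c1>>C/[N:9]=[C:7](\c1cc(F)cc(F)c1)[C:2](Cl)=[C:8]=O.[C-:3]#[O+:6]`. The step drawn here, read from left to right, is a loss of carbon monoxide from a pyrrole-2,3-dione to an imidoylketene.

Two bonds break, N9-C3 and C3-C8, and no new bond forms between atoms that were apart. The starting molecule has a five-membered ring of N9, C3, C8, C2 and C7. C3 is an amide carbonyl carbon, bonded to N9 and C8 and joined to O6 by a double bond. C8 is a ketone carbon between C3 and C2. N9 carries a methyl group, C2 carries a chlorine atom, and C7 carries a phenyl ring with a fluorine atom at each meta position. C2-C7 is the one carbon-carbon double bond of the five-membered ring.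

With its two ring bonds broken, C3 leaves with O6 as carbon monoxide. C3-O6 is drawn there as a triple bond, with a formal minus charge on C3 and a formal plus charge on O6. The other product is an open chain. N9-C7 rises to a double bond, giving an imine carbon at C7. C2-C7 drops to a single bond. C8-C2 rises to a double bond, and C8, now bonded only to C2 and its own oxygen, is the central carbon of the ketene unit, with the chlorine atom on its neighbour C2.

Barriers are heights above the reactant at its lowest located minimum; the geometries are those optimised in the gas phase, and a solvent model enters by single-point energies on them; the barriers told here are electronic energies, all at B3LYP-D3(BJ)/def2-SVP. This step has a barrier of 49.9 kcal/mol in the gas phase and one of 52.7 kcal/mol in a conductor-like polarizable continuum model of toluene, and the shift is +2.8 kcal/mol. Looking at all 245 counted steps of this class, the same change of medium shifts the barrier by +2.8 kcal/mol in the median, and by +2.1 kcal/mol to +3.2 kcal/mol in eight of ten; this step is one of the counted; it lies within that span. As for a further step of this class, the barrier in the gas phase plus 2.8 kcal/mol serves as the estimate of the one in the conductor-like model of toluene; the margin that goes with the estimate is 0.7 kcal/mol, the span's greatest distance from the median; that margin is on the change of medium alone. For the step at hand, 49.9 kcal/mol plus 2.8 kcal/mol gives 52.7 kcal/mol, the very value computed in the conductor-like model of toluene, to the tenth; without the 2.8 kcal/mol of the rule the gap is 2.8 kcal/mol.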